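The forecaster in this case could see the structures, the bonds that change, the level and the medium; it could see no number of the calculation. The reaction as drawn is `N=[CH2:1].N[NH2:6]>>[H][H].[H]/N=[CH:1]\[NH:6]N`. Partner A is `[CH2:1]=N`, which bears C1 and H1, and partner B is `N[NH2:6]`, which bears H6 and N6. Reading the drawing, N6-C1 forms and H6-H1 forms, while C1-H1 breaks and N6-H6 breaks. The carbon-nitrogen double bond of partner A is still there in the product, and N6 keeps its bond to the second nitrogen of partner B. The hydrogen molecule leaves as the other product. The reacting atoms C1, N6, H6 and H1 form a ring of four atoms at the transition state.

The forecaster reasoned that the two hydrogens must approach each other side-on while still partly bonded to carbon and nitrogen. It argued that the four-membered array should gain little concerted stabilization from its orbitals. The forecaster thought that the groups nearby would help only modestly. It reasoned that the lone pair on N6 should be a reasonable nucleophile toward the polarized double bond at C1. The forecaster assumed that the amino group on N6 would raise that nucleophilicity a little. The forecaster judged that squeezing the two hydrogens together should remain the main cost of the step, and that this cost should fix its estimate of the barrier. For the saddle point it expected C1-H1 to be considerably stretched. It expected N6-C1 to be well on its way but still long. The forecaster concluded that the forming and breaking bonds should stand at comparable points of their change, and that the transition state should be central.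

The calculation now takes up the same questions in turn. For the energies that follow, unless something else is named, an energy here is an electronic energy at ωB97M-V/def2-TZVP on geometries from B3LYP-D3(BJ)/def2-SVP in the gas phase, and a barrier is counted from the separated molecules. The step as a whole comes to a -1.0 kcal/mol reaction energy in electronic energy between the separate, relaxed molecules of the two sides at ωB97M-V/def2-TZVP//B3LYP-D3(BJ)/def2-SVP in the gas phase. The height of the climb is the next question. Keeping the structures of the saddle point and of the minima on both sides as B3LYP-D3(BJ)/def2-SVP gave them, the barrier in electronic energy above the separated molecules in the gas phase is 62.0 kcal/mol at B3LYP-D3(BJ)/def2-SVP, 70.3 kcal/mol at M06-2X/def2-TZVP and 70.2 kcal/mol at ωB97M-V/def2-TZVP. The blind forecast of 66.0 kcal/mol for the barrier in electronic energy above the separated molecules at ωB97M-V/def2-TZVP//B3LYP-D3(BJ)/def2-SVP in the gas phase came out 4.2 kcal/mol too low.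

The climb can be divided between the two partners at the saddle point. The 76.3 kcal/mol of electronic energy to distort partner A, the 15.8 kcal/mol of electronic energy to distort partner B and the electronic interaction energy of -30.1 kcal/mol between them add up to the barrier of 62.0 kcal/mol in electronic energy above the separated molecules at B3LYP-D3(BJ)/def2-SVP in the gas phase. Of the two frontier pairings, the gap from the HOMO of partner B to the LUMO of partner A at B3LYP-D3(BJ)/def2-SVP, 6.1 eV, is smaller than the gap from the HOMO of partner A to the LUMO of partner B at B3LYP-D3(BJ)/def2-SVP, 8.7 eV. By bond order is meant the Wiberg bond order in the IAO basis, by charge the IAO charge, at B3LYP-D3(BJ)/def2-SVP. Across the partners, partner B has given up 0.41 e of charge at the transition state, and partner A has taken up 0.41 e of charge at the transition state. On the atom that ends up in the hydrogen molecule, the path carries a charge of 0.10 e on H1 at the reactant end of the path and then a charge of -0.36 e on H1 at the transition state.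

The geometry comes next, beginning with the new bond at carbon. The path holds N6-C1 measuring 1.38 Å at the product end of the path and N6-C1 measuring 1.55 Å at the transition state. The forecast of 1.60 Å for N6-C1 came out 0.05 Å too long, which counts as a hit. The bond that carbon gives up runs from C1-H1 measuring 1.11 Å at the reactant end of the path to C1-H1 measuring 1.78 Å at the transition state. The forecast of 1.50 Å for C1-H1 came out 0.28 Å too short. The other two bonds of the ring show H6-H1 measuring 1.33 Å and N6-H6 measuring 1.12 Å.

How far each bond has come can be read from the bond orders. The two bonds at C1 show N6-C1 with a bond order of 0.81 and C1-H1 with a bond order of 0.31. The two bonds to H6 show H6-H1 with a bond order of 0.22 and N6-H6 with a bond order of 0.61. N6-C1 has covered 70% of the way to its product bond order, and C1-H1 has covered 67% of the way to its product bond order. H6-H1 has covered 23% of the way to its product bond order, and N6-H6 has covered 35% of the way to its product bond order. The bonds to H6 thus lag well behind those at C1, so progress around the ring is less even than the forecaster expected. The four forming and breaking bonds have made 49% of their change in bond order on average, and the step has a synchronicity of 0.73 at the transition state. The blind forecast that the transition state would be central holds: this is a central transition state.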